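The reaction as drawn is `C[C:8]#[N+:6][N-:9]c1ccccc1.COC[C:3]#[CH:1]>>COC[c:3]1[c:8](C)[n:6][n:9](-c2ccccc2)[cH:1]1`. In the left-hand molecule, C8 carries a methyl group and is triply bonded to N6, which bears the formal positive charge; N9, bonded to N6, bears the formal negative charge and a phenyl group. In the second molecule, C3 carries a methoxymethyl group and is triply bonded to C1, the terminal carbon, which bears one hydrogen. As drawn, from left to right, this step is a 1,3-dipolar cycloaddition of a nitrile imine to an alkyne. Two bonds form in the step: C8-C3 forms between the methyl-bearing carbon and the methoxymethyl-bearing carbon, and N9-C1 forms between the phenyl-bearing nitrogen and the terminal carbon. The product `COCc1cn(-c2ccccc2)nc1C` holds a five-membered ring, with the methyl, phenyl and methoxymethyl groups on it.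

The saddle point of this step and the minima on both sides were optimised at B3LYP-D3(BJ)/def2-SVP; every other level is a single point on those geometries. How high is the barrier of this step? How far does that number differ from level to level? And what becomes of it when the count starts from the complex of the two partners? The level is B3LYP-D3(BJ)/def2-SVP in the gas phase and the energies are given in electronic energy, unless something else is named; a barrier is counted from the separated molecules. The first single-point level differs from the geometry's own in both functional and basis set. Set against B3LYP-D3(BJ)/def2-SVP, M06-2X/6-31G(d)//B3LYP-D3(BJ)/def2-SVP raises the barrier, counted from the separated molecules, by 2.2 kcal/mol, both in electronic energy in the gas phase. The next level in line carries the basis set of the geometry's own level. Set against B3LYP-D3(BJ)/def2-SVP, ωB97X-D/def2-SVP//B3LYP-D3(BJ)/def2-SVP raises the barrier, counted from the separated molecules, by 2.8 kcal/mol, both in electronic energy in the gas phase. With these shifts stated, the barriers themselves come in the same order of levels. With the saddle point and the minima on both sides kept as optimised at B3LYP-D3(BJ)/def2-SVP, the barrier in electronic energy above the separated molecules in the gas phase comes to 1.4 kcal/mol at B3LYP-D3(BJ)/def2-SVP, 3.6 kcal/mol at M06-2X/6-31G(d) and 4.2 kcal/mol at ωB97X-D/def2-SVP.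

Now the reaction energies, again level by level. The step as drawn carries a reaction energy in electronic energy between the separate, relaxed molecules of the two sides at B3LYP-D3(BJ)/def2-SVP in the gas phase that comes to -108.9 kcal/mol. Single-point energies give a reaction energy in electronic energy between the separate, relaxed molecules of the two sides at M06-2X/6-31G(d)//B3LYP-D3(BJ)/def2-SVP in the gas phase that comes to -114.0 kcal/mol. The remaining level returns a reaction energy in electronic energy between the separate, relaxed molecules of the two sides at ωB97X-D/def2-SVP//B3LYP-D3(BJ)/def2-SVP in the gas phase that comes to -117.5 kcal/mol.

The climb to the saddle point also comes out as a 12.1 kcal/mol barrier in electronic energy above the complex of the two partners at B3LYP-D3(BJ)/def2-SVP in the gas phase. Counted from the complex of the two partners the barrier in electronic energy at B3LYP-D3(BJ)/def2-SVP in the gas phase is 10.7 kcal/mol higher than counted from the separated molecules. One caution: in a basis of this size each partner borrows the other's basis functions once the two are close, which lowers the complex and the transition state by a few kcal/mol against the separated molecules (basis-set superposition). Outside that comparison, ωB97M-V/def2-TZVP, which benchmarks usually find more accurate, gives this step a reaction energy of -110.6 kcal/mol on the same geometries. ωB97M-V/def2-TZVP also gives this step a barrier of 5.5 kcal/mol above the separated molecules, though there it is not clearly the better level.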